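Read the drawing first: `C1[C@H](N(NC=1C)c1nc(OC[CH:3]=[CH2:5])[c:2]c(CCC)n1)NC(c1c(cccc1)F)=O>>c1cc(c(C(=O)N[C@@H]2C=C(NN2c2nc3OC[CH:3][CH2:5][c:2]3c(CCC)n2)C)cc1)F`. C2 is the radical carbon of the pyrimidine ring. One ring neighbour of C2 bears the propyl group, and the other bears the allyloxy oxygen. C3 and C5 are the alkene carbons of that allyl group: C3 is bonded to the methylene next to the oxygen, and C5 is the terminal methylene. C5-C2 forms, and C5-C3 becomes a single bond, which leaves the radical on C3. The change drawn is an attack of an aryl radical on an allyl group that closes a six-membered ring.

From the structures one would expect a very reactive radical at C2, with the unpaired electron in an orbital of high s character. The forecaster reasoned that trading the alkene pi bond for a new carbon-carbon single bond would release a lot of energy and leave a small intrinsic barrier. It argued that the short ether chain would add the main cost, because the allyl group would have to twist to bring C5 toward C2. The forecaster concluded that the transition state should be early, with the forming bond long.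

How long are the two bonds at the top of the barrier? The computed structure shows C5-C2 measuring 2.33 Å at the saddle, together with C5-C3 measuring 1.35 Å in the transition structure. The alkene bond also appears with C5-C3 measuring 1.32 Å at the path's start and C5-C3 at 1.48 Å at the path's product end. The new bond appears with a C5-C2 separation of 1.51 Å at the path's end. On the distance between the two joining carbons, the blind guess of 2.30 Å for C5-C2 in the transition state ended up 0.03 Å too short.

How high is the climb? For the energies, the scale is gas-phase electronic energy, from the starting minimum. Behind both geometries and energies stands OrbMol v2 (a neural network potential). The computation yields a barrier of 5.6 kcal/mol. The blind forecast of 7.0 kcal/mol for the barrier lay 1.4 kcal/mol too high. Where does the step end? The computation finds a -40.5 kcal/mol reaction energy, between the minima at either end. The barrier is that of a single starting conformer. The potential approximates ωB97M-V with def2-TZVPD.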